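Look at the two partners as drawn. The ring `CO[C:5]1=[CH:2]C[CH:4]=[CH:3]1` has five carbons, and a methoxy group sits on C5. C2-C5 and C3-C4 are its two double bonds, joined through the single bond C5-C3, and that gives a diene with C2 and C4 as its ends. C2 is bonded directly to the methoxy carbon. C4 is bonded to C3 and to the ring methylene, and it carries no group. The ring methylene links the two diene ends. The alkyne `C[C:6]#[C:7]C#N` has a different group on each end: a methyl group on C6 and a cyano group on C7.

Each alkyne carbon can bond to either diene end, and that is the whole fork. The meta path, `CO[C:5]1=[CH:2]C[CH:4]=[CH:3]1.C[C:6]#[C:7]C#N>>CO[C:5]1=[CH:3][C@@H:4]2C[C@H:2]1[C:7](C#N)=[C:6]2C`, joins C2 to C7 and C4 to C6. The para path, `CO[C:5]1=[CH:2]C[CH:4]=[CH:3]1.C[C:6]#[C:7]C#N>>CO[C:5]1=[CH:3][C@H:4]2C[C@@H:2]1[C:6](C)=[C:7]2C#N`, joins C2 to C6 and C4 to C7. Two bonds form on each path, and the ring methylene ends up as a bridge between C2 and C4. In both products C5-C3 rises to a double bond, while C2-C5 and C3-C4 drop to single bonds. The triple bond C6-C7 becomes a double bond in both. The products differ in one point of connection. In the meta product the cyano-bearing carbon is bonded to C2, next to the methoxy carbon, and in the para product it is bonded to C4.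

From the structures alone, one would expect the two pairings to differ. The forecaster reasoned that the methoxy oxygen would feed electron density into the diene. It reasoned that this would put the largest filled-orbital coefficient on C2 and leave C4 the smaller end. The forecaster argued that the cyano group would make C6 the most electrophilic site of the alkyne. The forecaster expected that joining C2 to C6 and C4 to C7 would give the strongest stabilisation, and that the meta pairing would be mismatched and would lose part of it. The forecaster expected that the para path would have the lower barrier.

Unless something else is named, an energy here is an electronic energy at ωB97M-V/def2-TZVP on geometries from B3LYP-D3(BJ)/def2-SVP in the gas phase and a barrier is counted from the separated molecules. The blind forecast that the para path would have the lower barrier does not hold: the barrier in electronic energy above the separated molecules at ωB97M-V/def2-TZVP//B3LYP-D3(BJ)/def2-SVP in the gas phase on the para path, 18.9 kcal/mol, and that on the meta path, 18.9 kcal/mol, are about the same.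

Now for the saddle points themselves. On both paths the reacting atoms form a ring of six atoms there, and a chemist will want to see how far each new bond has got. Bond orders are Wiberg bond orders in the IAO basis, at B3LYP-D3(BJ)/def2-SVP.

Take the para path, with C2 bonded to the methyl-bearing alkyne carbon. C4-C7 at the para transition state, 2.53 Å, is longer than C2-C6, 2.07 Å. In terms of bonding, C2-C6 stands at 42% of its change in bond order at the para transition state, and C4-C7 stands at 21% of its change in bond order. At the para transition state, C2-C6 is further along than C4-C7.

Turn the alkyne round and C2 meets the cyano-bearing carbon. C4-C6 at the meta transition state, 2.14 Å, is shorter than C2-C7, 2.33 Å. Here, C2-C7 stands at 28% of its change in bond order at the meta transition state, and C4-C6 stands at 38% of its change in bond order.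

As for where these saddle points stand on the way from the starting molecules to the products, the transition state is early in both paths.

Next, the two heights from the common zero, side by side. The barrier in electronic energy above the separated molecules at ωB97M-V/def2-TZVP//B3LYP-D3(BJ)/def2-SVP in the gas phase of the meta path and that of the para path lie 0.0 kcal/mol apart, which counts as about the same. The meta path and the para path lie too close to name a winner.

For the two products, the reaction energy in electronic energy between the separate, relaxed molecules of the two sides at ωB97M-V/def2-TZVP//B3LYP-D3(BJ)/def2-SVP in the gas phase on the para path, -38.7 kcal/mol, and that on the meta path, -38.7 kcal/mol, are about the same.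

For one further look at these two saddle points, the barrier in electronic energy above the separated molecules at B3LYP-D3(BJ)/def2-SVP in the gas phase on the para path, 12.9 kcal/mol, and that on the meta path, 13.4 kcal/mol, are about the same.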